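`COC(=O)C[N+:4](=[CH2:2])[O-:9].C1C[CH:7]=[CH:5]O1>>COC(=O)C[N:4]1[CH2:2][C@@H:5]2OCC[C@@H:7]2[O:9]1`

`C=CC[N+:4](=[CH2:2])[O-:9].C1C[CH:7]=[CH:5]O1>>C=CC[N:4]1[CH2:2][C@H:5]2OCC[C@H:7]2[O:9]1`

The two reactions shown share their class: either one, taken from left to right as drawn, is a 1,3-dipolar cycloaddition of a nitrone to an alkene.

The (methoxycarbonyl)methyl member and the allyl member have the same ring alkene on the left-hand side: a five-membered ring in which C5 and C7 are joined by a double bond, with C5 bound to the ring oxygen and C7 to a ring methylene. Beside it stands a nitrone in each case. Its methylene end, C2, is double-bonded to N4, and N4 also carries O9; N4 bears a formal positive charge and O9 a formal negative one. The right-hand side of each reaction is a single molecule with two fused five-membered rings. The new ring runs through N4, C2, C5, C7 and O9, and it shares C5-C7 with the ring of the alkene. The bonds C2-C5 and O9-C7 are new on this side. C2-N4 drops to a single bond, and C5-C7 drops to a single bond. N4 and O9 carry no formal charge here. The one group that is changed sits directly on N4: a methylene bearing an ester group in the (methoxycarbonyl)methyl member, an allyl group in the allyl member. On the left-hand side its atom of attachment is the nitrone nitrogen; on the right-hand side it is the ring nitrogen between C2 and O9.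

Gas phase and electronic energy are common to the four reaction energies; at neither level is a structure relaxed again: reactants and products stand as optimised at B3LYP-D3(BJ)/def2-SVP; two reaction energies within 1.0 kcal/mol of each other are too close to call; otherwise the more negative one is named as the lower; both reaction energies are defined alike: the difference between the separate, relaxed molecules of the two sides, with the left-hand side subtracted. The (methoxycarbonyl)methyl member's reaction energy at B3LYP-D3(BJ)/def2-SVP amounts to -37.4 kcal/mol, the allyl member's to -35.0 kcal/mol, so that the (methoxycarbonyl)methyl member lies 2.4 kcal/mol lower. At B3LYP-D3(BJ)/def2-TZVP the (methoxycarbonyl)methyl member shows a reaction energy of -29.9 kcal/mol, the allyl member one of -27.3 kcal/mol: a difference of 2.6 kcal/mol, and the (methoxycarbonyl)methyl member lies lower. Run the allyl member's reaction forwards and the (methoxycarbonyl)methyl member's backwards, on paper: the energy of that exchange is the allyl member's reaction energy less the (methoxycarbonyl)methyl member's. The (methoxycarbonyl)methyl member's reaction energy shifts by +7.5 kcal/mol between B3LYP-D3(BJ)/def2-SVP and B3LYP-D3(BJ)/def2-TZVP; the allyl member's shifts by +7.7 kcal/mol; the difference reads +2.4 kcal/mol at B3LYP-D3(BJ)/def2-SVP and +2.6 kcal/mol at B3LYP-D3(BJ)/def2-TZVP and so changes by 0.2 kcal/mol. In this class, where 542 pairs of 654 reactions are counted, 0.6 kcal/mol is the median size of a difference's change, 7.4 kcal/mol that of a reaction energy's shift; in eight pairs out of ten the change is 1.2 kcal/mol or less; for the 389 pairs that can be ranked at B3LYP-D3(BJ)/def2-SVP, the ranking at B3LYP-D3(BJ)/def2-TZVP is the same in 358, reversed in none and too close to call in 31; this pair was itself counted for the class. Looking ahead to the next pair of this class, no correction is applied: the difference at B3LYP-D3(BJ)/def2-SVP is taken over at B3LYP-D3(BJ)/def2-TZVP, and eight times out of ten that misses by 1.2 kcal/mol or less; the lower member stays the lower in 358 of 389 pairs that can be ranked; for a single reaction energy the median shift is 7.4 kcal/mol: at least twice a difference's 0.6 kcal/mol; agreement between the two settings is counted; the accuracy of either level is a separate matter. This pair's own difference changes by 0.2 kcal/mol between the two settings, within the rule's 1.2 kcal/mol; at B3LYP-D3(BJ)/def2-SVP as at B3LYP-D3(BJ)/def2-TZVP, the lower reaction energy belongs to the (methoxycarbonyl)methyl member.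

How often such an estimate holds was counted on some computed cases of the class; for further cases it may hold less often.

With the geometries unchanged, a better level, ωB97M-V/def2-TZVP, gives reaction energies of -40.5 kcal/mol for the (methoxycarbonyl)methyl member and -38.0 kcal/mol for the allyl member.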